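The step as drawn is `COC[C@H:4]1C[NH:9]1>>COC[C-:4]1C[NH2+:9]1`. The steps classed with this one are steps that start from one molecule, taken from two public data sets and computed anew; they share one pattern of bonds with it: a hydrogen-nitrogen bond forms and a carbon-hydrogen bond breaks. For the class it counts which bonds change and which of them share an atom, nothing else in the molecule; no member has more than 9 non-hydrogen atoms.

The reactant is a saturated three-membered ring of two carbons and one nitrogen, an aziridine with one side chain. The reacting carbon, C4, carries H4 and a methoxymethyl group, and the drawing marks it as a stereocentre. The side chain begins with a methylene group directly on C4, and its ether oxygen stands two bonds from C4, with a methyl group on its other side. The reacting nitrogen, N9, carries one hydrogen and has no carbon substituent outside the ring. C4 and N9 are bonded to each other, and the third ring atom is an unsubstituted methylene group joined to both of them. The change concerns H4 alone: the C4-H4 bond breaks and the N9-H4 bond forms, which takes H4 from a carbon to the nitrogen next to it in the ring. In the product, C4 bears no hydrogen and a formal negative charge, and its stereo mark is gone. N9 now bears two hydrogens and a formal positive charge. The two opposite charges stand on neighbouring ring atoms of a molecule that is neutral overall.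

Both barriers count from the minimum at the reactant end of the path, at B3LYP-D3(BJ)/def2-SVP, with geometries and harmonic frequencies of that level, as an ideal gas at 298.15 K and 1 atm; in this class one molecule passes through the saddle point. A Gibbs free energy of activation adds to the electronic barrier the changes in zero-point energy, thermal enthalpy and, times minus the temperature, entropy. A correction of -3.5 kcal/mol leads from this step's barrier of 64.0 kcal/mol in electronic energy to 60.5 kcal/mol in free energy. 197 of this class's steps give a median correction of -3.7 kcal/mol; their middle four fifths span -4.4 kcal/mol to -3.0 kcal/mol; the step told here lies inside that range. Taking 3.7 kcal/mol off the electronic barrier of each of these steps gave the one in free energy to within 0.7 kcal/mol in at least four cases in five: the margin to keep. What the median correction gives here, 60.3 kcal/mol, misses the computed 60.5 kcal/mol by 0.2 kcal/mol: inside the margin.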